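Read the groups on the reacting atoms straight off the drawing: `O=[C:5]1[CH2:9][C@H:2](c2ccoc2)[O:3]1>>O=[C:5]=[CH2:9].c1cc([CH:2]=[O:3])co1`. The step drawn here, read from left to right, is a [2+2] cycloreversion of a beta-lactone to a ketene and a carbonyl compound.

What does C2 carry? It bears a hydrogen, the ring oxygen O3 and a furan ring, bonded through a furan carbon that has no direct bond to the furan oxygen. C2 is also the one stereocentre as drawn. What about C9? It is a methylene group with two hydrogens and no other substituent, and it links C2 to C5. C5 is the carbonyl carbon of the lactone: it bears a doubly bonded oxygen, has no hydrogen, and is singly bonded to both C9 and O3. O3 carries nothing beyond its two ring bonds. Now trace the ring: C5, C9, C2, O3 and back to C5, four members in all. Apart from the carbonyl oxygen, the furan ring is the one substituent on it.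

Which bonds change? Two bonds break, C9-C2 and O3-C5, and these are the two ring bonds that share no atom. No bond forms between atoms that are apart on the left. The remaining ring bonds, C9-C5 and C2-O3, stay in place, and each rises to a double bond. The furan ring is drawn the same on both sides.

What stands on the right? One molecule has become two. In ketene, C5 now carries two double bonds, one to its oxygen and one to C9, and C9 bears its two hydrogens. In the aldehyde, O3 is a carbonyl oxygen on C2, and C2 bears its hydrogen and the furan ring. The aldehyde has no stereocentre.

In this class one molecule passes through the saddle point; level, geometries and harmonic frequencies: B3LYP-D3(BJ)/def2-SVP; an ideal gas, 298.15 K, 1 atm; barriers count from the reactant at its lowest located minimum. The Gibbs free energy of activation is the electronic barrier plus the changes in zero-point energy and thermal enthalpy, plus the entropy term, which is minus the temperature times the change in entropy. A correction of -2.8 kcal/mol leads from 45.8 kcal/mol in electronic energy to 43.0 kcal/mol in free energy. The entropy term alone comes to -0.4 kcal/mol: a single molecule keeps its translation and nearly all its rotation on the way to the saddle point. 166 reactions counted for the class: a median correction of -3.4 kcal/mol, four in five between -4.2 kcal/mol and -2.7 kcal/mol; here it lies inside that range. A margin of 0.8 kcal/mol around the electronic barrier less 3.4 kcal/mol took in at least four in five of these reactions: keep it for a further reaction. Here: 45.8 kcal/mol less 3.4 kcal/mol leaves 42.4 kcal/mol, against 43.0 kcal/mol computed: 0.6 kcal/mol apart, inside the margin. This step's electronic barrier is better taken from ωB97M-V/def2-TZVP, which on the same geometries gives 52.9 kcal/mol.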